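Let us put the starting structures of both reactions on the board. `C[CH:8]([OH:9])[NH2:4]` and `[H]/[N:1]=[N:13]\[H]` go into the first reaction, and `C[c:6]1nc[o:5][cH:11]1` goes into the second reaction.

We begin with the first reaction. The molecule with carbon in it is an amino alcohol. C8 carries a methyl group, a hydrogen, the hydroxyl group with O9 and the amino group with N4, and H4 is one of the two hydrogens on N4. Its partner is diazene, two nitrogens, N1 and N13, joined by a double bond and each bearing one hydrogen. On the right of the arrow we write `[H]/[N:4]=[CH:8]/C` and `[NH2:1][NH:13][OH:9]`. What has to happen can be read off atom by atom. H4-N1 forms and O9-N13 forms. A hydrogen is now bonded to one end of the diazene and the whole hydroxyl group to the other end. N4-H4 breaks and C8-O9 breaks, and the amino alcohol gives up exactly those two fragments. C8-N4 rises to a double bond, and N13-N1 drops to a single bond. What remains of the amino alcohol is an imine, with the methyl group still on C8 and one hydrogen on N4. What the diazene has become is a hydrazine that bears a hydroxyl group on N13. Two molecules go in and two come out, and a double bond has passed from the nitrogen pair to the carbon and nitrogen pair. At the saddle point the reacting atoms form a ring of six: H4, N1, N13, O9, C8 and N4, and from N4 we are back at H4.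

Now the second reaction, written in full: `C[c:6]1nc[o:5][cH:11]1>>C[C@@H:6]1N=C[O+:5]=[C-:11]1`. The starting molecule is an oxazole, a ring of five atoms with one oxygen, O5, and one nitrogen, and it bears a methyl group on C6. C6 is bonded to the ring nitrogen and to C11. C11 is bonded to C6 and to O5, and it carries H11. C6-H11 forms and C11-H11 breaks: the hydrogen moves from one ring carbon to its neighbour. C6-C11 drops to a single bond, and C11-O5 rises to a double bond. In the product C6 has four single bonds, to the methyl group, to the former H11, to the ring nitrogen and to C11, and it is drawn as a stereocentre. C11 is left with no hydrogen and a formal negative charge, and O5 has a formal positive charge. The ring of five atoms is still closed, and one molecule is still one molecule. At the saddle point three of the four named atoms, C6, C11 and H11, form a ring, while O5 stands outside it.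

Side by side, each drawing moves one hydrogen from one heavy atom to another, and in each a double bond ends in a new place. The two part in much else. In the first reaction the hydrogen travels between two molecules, from nitrogen to nitrogen, a hydroxyl group travels along with it, and no atom ends with a formal charge. In the second reaction the hydrogen travels within one ring, from carbon to carbon, and the product is drawn with two formal charges. Counting what goes in, the first reaction starts from two molecules, the second reaction from one; in both a hydrogen is among the atoms whose bonds form or break.

All barriers here stand at ωB97M-V/def2-TZVP on geometries from B3LYP-D3(BJ)/def2-SVP in the gas phase; the first reaction's barriers are counted from the separated molecules, the second's from the minimum at the reactant end of the path. Temperature 298.15 K; zero-point and thermal terms from a frequency calculation at B3LYP-D3(BJ)/def2-SVP. The barrier of the first reaction, kind by kind, in kcal/mol: 57.6 (electronic energy), 56.2 (with zero-point energy), 55.3 (enthalpy), 67.1 (free energy, harmonic, 1 atm), 65.3 (free energy, low modes after Grimme, 1 M). From electronic energy to free energy, the second reaction's barrier in kcal/mol reads 65.3 (electronic energy), 62.1 (zero-point energy added), 62.0 (enthalpy), 62.3 (free energy, harmonic, 1 atm), 62.3 (free energy, low modes after Grimme, 1 M). At 298.15 K a move of the standard state from 1 atm to 1 M takes 1.9 kcal/mol (RT ln 24.46) off a free-energy barrier where two molecules become one saddle point, as in the first reaction; where one species goes in, as in the second reaction, it changes nothing. Apart from the standard state, the last step moves the first reaction's barrier by about 0.0 and the second's by about 0.0 kcal/mol: the low modes' treatment after Grimme.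

For the pair of molecules and the lone ring, going from enthalpy to free energy (harmonic, 1 atm) moves the first reaction's barrier by +11.8 and the second reaction's by +0.3 kcal/mol: the first reaction's step is the higher by 11.5 kcal/mol. Amino alcohol and diazene are two molecules at the start and one structure at the saddle point; for the first reaction: translation +10.4, rotation +4.0, vibrations -2.6 kcal/mol: together the step of +11.8 kcal/mol from enthalpy to free energy (harmonic, 1 atm). The oxazole is one molecule and is still one structure at its saddle point, and the computed split gives the second reaction's step from enthalpy to free energy (harmonic, 1 atm), +0.3 kcal/mol, by its parts: 0.0 from translation, 0.0 from rotation, +0.3 kcal/mol from vibrations. Whole molecules come next: translation and rotation, the motion of whole molecules, move the first reaction's barrier by +14.4 and the second reaction's by 0.0 kcal/mol: in the first reaction the vibrations give back a part of what the lost motion costs. With the molecules on the left of each arrow counted, the step from enthalpy to free energy is the higher for the reaction from two molecules, as in 100 of 100 pairs of this kind. At the saddle point the two partners are one structure: what were free motions of two whole molecules are vibrations of one; that costs entropy, and so free energy at 298.15 K. Next we place the hydrogen that goes from nitrogen to nitrogen among its relatives, where the first reaction's step from enthalpy to free energy (harmonic, 1 atm), +11.8 kcal/mol, lies between the first and the last tenth of the 206 reactions from two molecules, where a hydrogen goes from nitrogen to nitrogen: median +12.4, first and last tenth +11.4 and +13.5 kcal/mol. Among shifts of a hydrogen from one carbon to another within one molecule, the second reaction's step from enthalpy to free energy (harmonic, 1 atm), +0.3 kcal/mol, lies between the first and the last tenth of the 830 reactions from one molecule, where a hydrogen goes from carbon to carbon: median +0.2, first and last tenth -0.9 and +1.4 kcal/mol. Back at the two drawings side by side, in electronic energy the second reaction's barrier is the higher by 7.7 kcal/mol; in free energy (low modes after Grimme, 1 M) the first reaction's is, by 3.0 kcal/mol: the order has turned round.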